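I start with the drawing: `C[C:7]#[N+:3][CH-:10]/[CH:2]=[C:9](/C1CCCC1)[CH3:1]>>C/[CH:7]=[N:3]/[CH:10]=[CH:2]\[C:9](C1CCCC1)=[CH2:1]`. H1-C1 has to break. H1-C7 has to form. As drawn, from left to right, this step is a [1,6] shift of hydrogen from a methyl group, cis to the dipole on the far carbon of the vinyl group, to the nitrile carbon of a C-vinyl nitrile ylide, giving a 2-azatriene.

Now I read the surroundings off the structures. C1 is a methyl carbon on C9, and C9 also carries the cyclopentyl ring. C9 is double-bonded to C2, and C2 is joined to C10. C10 bears the formal negative charge and N3 the formal positive charge. C7 is triple-bonded to N3 and carries a methyl group. In the product, C7 holds the former H1 and C1 is a methylene end. C1-C9 rises to a double bond. C2-C10 rises to a double bond. C9-C2 drops to a single bond, and N3-C7 drops to a double bond.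

I go to the saddle point next. How long are the two bonds to H1 there? The optimised structure has H1-C7 at 1.45 Å and H1-C1 at 1.29 Å at the transition state.

I need a scale for their progress. Bond orders are Wiberg bond orders in the IAO basis and charges are IAO charges, at B3LYP-D3(BJ)/def2-SVP. How far has each bond come? H1-C7 has covered 40% of the way to its product bond order at the transition state, and H1-C1 has covered 41% of the way to its product bond order. How do the two compare? H1-C1 and H1-C7 are about equally far along at the transition state. Where between reactant and product does this point lie? This is a central transition state. What shape has the path? The path runs in one stage.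

What about the chain from C1 to C10? At this saddle point I find C1-C9 with a bond order of 1.24 at the transition state, C2-C10 with a bond order of 1.32 and C9-C2 with a bond order of 1.51.

Is H1 charged as it travels? I compare H1 with a charge of 0.13 e at the reactant end of the path with H1 with a charge of 0.12 e at the transition state.

Now I turn to the energy. The setting, unless another is named: free energy (harmonic, 1 M), ωB97M-V/def2-TZVP//B3LYP-D3(BJ)/def2-SVP, the gas phase, with a barrier measured from the minimum at the reactant end of the path. How high is the climb? The calculation gives a 13.2 kcal/mol barrier above the minimum at the reactant end of the path, in free energy (harmonic, 1 M) at ωB97M-V/def2-TZVP//B3LYP-D3(BJ)/def2-SVP in the gas phase. Where does the step end? It ends with a -23.1 kcal/mol reaction energy between the minima at the two ends of the path, in free energy (harmonic, 1 M) at ωB97M-V/def2-TZVP//B3LYP-D3(BJ)/def2-SVP in the gas phase.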